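Which number is "the barrier" of this step, when one saddle point can be quoted in so many ways?

Two bonds have to be made in `CS(=O)(=O)[N:5]=[N+:1]=[N-:8].O=[N+]([O-])[CH:9]=[CH2:4]>>CS(=O)(=O)[N:5]1[N:1]=[N:8][C@H:9]([N+](=O)[O-])[CH2:4]1`: N5-C4 and N8-C9. As drawn, N5-N1 drops to a single bond, and C4-C9 drops to a single bond. The atoms N5, N1, N8, C9 and C4 end up in a ring of five atoms, with the nitro group on C9 and the sulfonyl group on N5.

As drawn, from left to right, this step is a 1,3-dipolar cycloaddition of an azide to an alkene.

So let us ask two things. What kind of energy are we quoting? And from which starting point do we count?

We need a reference case, and here it is: what follows is electronic energy at ωB97M-V/def2-TZVP on geometries from B3LYP-D3(BJ)/def2-SVP in the gas phase, with each barrier counted from the separated molecules, wherever nothing else is named. The calculation gives a barrier of 16.8 kcal/mol above the separated molecules, in electronic energy at ωB97M-V/def2-TZVP//B3LYP-D3(BJ)/def2-SVP in the gas phase.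

Now walk through the kinds of energy in turn. The next one brings a barrier of 18.1 kcal/mol above the separated molecules, in electronic energy with zero-point energy at ωB97M-V/def2-TZVP//B3LYP-D3(BJ)/def2-SVP in the gas phase. After that comes a barrier of 17.4 kcal/mol above the separated molecules, in enthalpy at ωB97M-V/def2-TZVP//B3LYP-D3(BJ)/def2-SVP in the gas phase.

The free energy of activation is the Gibbs energy of the saddle point minus the Gibbs energy of the starting state, at a chosen temperature and standard state.

For this step, that quantity is a barrier of 31.8 kcal/mol above the separated molecules, in free energy (harmonic, 1 atm) at ωB97M-V/def2-TZVP//B3LYP-D3(BJ)/def2-SVP in the gas phase. The treatment of low modes is a further choice, and it yields a barrier of 31.9 kcal/mol above the separated molecules, in free energy (low modes after Grimme, 1 atm) at ωB97M-V/def2-TZVP//B3LYP-D3(BJ)/def2-SVP in the gas phase. The standard state is a choice as well, which leads to a barrier of 29.9 kcal/mol above the separated molecules, in free energy (harmonic, 1 M) at ωB97M-V/def2-TZVP//B3LYP-D3(BJ)/def2-SVP in the gas phase. With both choices made, we arrive at a barrier of 30.0 kcal/mol above the separated molecules, in free energy (low modes after Grimme, 1 M) at ωB97M-V/def2-TZVP//B3LYP-D3(BJ)/def2-SVP in the gas phase.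

Every number so far starts from the separated molecules. The two partners can also form a complex, the minimum at the reactant end of the path, and the count can start there. From that complex, the calculation finds a barrier of 24.3 kcal/mol above the complex of the two partners, in electronic energy at ωB97M-V/def2-TZVP//B3LYP-D3(BJ)/def2-SVP in the gas phase. The free-energy counterpart is a barrier of 27.4 kcal/mol above the complex of the two partners, in free energy (harmonic, 1 M) at ωB97M-V/def2-TZVP//B3LYP-D3(BJ)/def2-SVP in the gas phase.

How far apart do the two zeros lie? Counted from the complex of the two partners the barrier in electronic energy at B3LYP-D3(BJ)/def2-SVP in the gas phase is 11.3 kcal/mol higher than counted from the separated molecules. The depth of the complex is no sharp number here: in a double-zeta basis close partners borrow each other's basis functions, and that lowers both the complex and the transition state by a few kcal/mol against the separated molecules.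

Where does the step lead? It ends at the ring `CS(=O)(=O)N1C[C@@H]([N+](=O)[O-])N=N1`.

The step has a reaction energy that comes to -19.0 kcal/mol between the minima at the two ends of the path, in electronic energy at ωB97M-V/def2-TZVP//B3LYP-D3(BJ)/def2-SVP in the gas phase.

It also has a reaction energy that comes to -13.4 kcal/mol between the minima at the two ends of the path, in electronic energy at B3LYP-D3(BJ)/def2-SVP in the gas phase.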